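`C[C:1]1=[CH:2][CH:3]=[CH:7]C1.COC(=O)[CH:4]=[CH2:8]`

Six atoms make up the ring in which the bonds change at the saddle point: C1, C2, C3 and C7 of the diene `CC1=CC=CC1`, and C4 and C8 of the acrylate `C=CC(=O)OC`. With its labels the step is `C[C:1]1=[CH:2][CH:3]=[CH:7]C1.COC(=O)[CH:4]=[CH2:8]>>COC(=O)[C@@H:4]1[C@@H:7]2C[C@@:1](C)([CH:2]=[CH:3]2)[CH2:8]1`.

What do the drawn structures ask for? The bond C1-C8 forms, and the bond C7-C4 forms as well. C2-C3 rises to a double bond. C1-C2 drops to a single bond, C3-C7 drops to a single bond, and C8-C4 drops to a single bond. C1 bears the methyl group, C4 bears the ester group, and C8 is the methylene end of the alkene. The diene part is held s-cis within its five-membered ring, and the approach treated is the exo one. The product `COC(=O)[C@H]1C[C@]2(C)C=C[C@H]1C2` is bicyclic.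

Where do the geometries come from? The saddle point and the minima on both sides were optimised at B3LYP-D3(BJ)/def2-SVP in the gas phase; every other level is a single point on those structures.

How are the energies counted? Throughout, barriers are counted from the separated molecules; unless something else is named they are given in electronic energy, in the gas phase, at B3LYP-D3(BJ)/def2-SVP.

How high is the barrier at each level, and how does the number differ from one level to the next? Taken level by level, on the geometries optimised at B3LYP-D3(BJ)/def2-SVP, the saddle point's and those of the minima on both sides, the barrier in electronic energy above the separated molecules in the gas phase comes to 7.1 kcal/mol at B3LYP-D3(BJ)/def2-SVP, 11.3 kcal/mol at B3LYP-D3(BJ)/def2-TZVP and 12.4 kcal/mol at M06-2X/def2-TZVP.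

What does the step give back once both bonds are made? At the geometry's own level the calculation finds a reaction energy in electronic energy between the separate, relaxed molecules of the two sides at B3LYP-D3(BJ)/def2-SVP in the gas phase that comes to -27.6 kcal/mol. With the second basis set comes a reaction energy in electronic energy between the separate, relaxed molecules of the two sides at B3LYP-D3(BJ)/def2-TZVP//B3LYP-D3(BJ)/def2-SVP in the gas phase that comes to -20.6 kcal/mol. The third level yields a reaction energy in electronic energy between the separate, relaxed molecules of the two sides at M06-2X/def2-TZVP//B3LYP-D3(BJ)/def2-SVP in the gas phase that comes to -27.4 kcal/mol.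

What are the shifts of the barrier against the geometry's own level? For the second level, in electronic energy in the gas phase, the change from B3LYP-D3(BJ)/def2-SVP to B3LYP-D3(BJ)/def2-TZVP//B3LYP-D3(BJ)/def2-SVP raises the barrier, counted from the separated molecules, by 4.2 kcal/mol. For the third level, in electronic energy in the gas phase, the change from B3LYP-D3(BJ)/def2-SVP to M06-2X/def2-TZVP//B3LYP-D3(BJ)/def2-SVP raises the barrier, counted from the separated molecules, by 5.3 kcal/mol.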